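The step reads `C[C@H:1]1[S:6][CH:4]=[C:8]1c1ccco1>>C/[CH:1]=[C:8](\c1ccco1)[CH:4]=[S:6]`. The reactant has a ring of four atoms: S6, C1, C8 and C4. C1 carries the methyl group and one hydrogen, and it is bonded to S6 and to C8. C8 carries the furan ring, and C4, which stands between C8 and S6, carries one hydrogen. S6-C1 breaks. In the drawn product, S6-C4 rises to a double bond and C8-C1 rises to a double bond, while C4-C8 drops to a single bond. As drawn, from left to right, this step is a four-electron ring opening of a 2H-thiete.

The saddle point and the minima on both sides were optimised at B3LYP-D3(BJ)/def2-SVP in gas phase. Every other level named below is a single point on those geometries. How high does the saddle point stand at each level? What does the reaction energy come to at each? How far does each barrier lie from the one at the geometry's own level?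

Here the level is B3LYP-D3(BJ)/def2-SVP in the gas phase, energies are told in electronic energy and a barrier is measured from the reactant at its lowest located minimum, save where something else is named. The geometry's own level places the saddle point at a barrier of 21.7 kcal/mol above the reactant at its lowest located minimum, in electronic energy at B3LYP-D3(BJ)/def2-SVP in the gas phase. A change of basis set brings a barrier of 21.2 kcal/mol above the reactant at its lowest located minimum, in electronic energy at B3LYP-D3(BJ)/6-31G(d)//B3LYP-D3(BJ)/def2-SVP in the gas phase. Next comes a barrier of 26.5 kcal/mol above the reactant at its lowest located minimum, in electronic energy at M06-2X/6-311+G(d,p)//B3LYP-D3(BJ)/def2-SVP in the gas phase. The level after it brings a barrier of 27.7 kcal/mol above the reactant at its lowest located minimum, in electronic energy at M06-2X/def2-TZVP//B3LYP-D3(BJ)/def2-SVP in the gas phase. The last level brings a barrier of 27.2 kcal/mol above the reactant at its lowest located minimum, in electronic energy at ωB97X-D/def2-SVP//B3LYP-D3(BJ)/def2-SVP in the gas phase.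

Now the reaction energies, in the same order of levels. The opening of the ring has a reaction energy that comes to -4.2 kcal/mol between the reactant and the product, each at its lowest located minimum, in electronic energy at B3LYP-D3(BJ)/def2-SVP in the gas phase. The second level brings a reaction energy that comes to -4.2 kcal/mol between the reactant and the product, each at its lowest located minimum, in electronic energy at B3LYP-D3(BJ)/6-31G(d)//B3LYP-D3(BJ)/def2-SVP in the gas phase. The third brings a reaction energy that comes to -0.5 kcal/mol between the reactant and the product, each at its lowest located minimum, in electronic energy at M06-2X/6-311+G(d,p)//B3LYP-D3(BJ)/def2-SVP in the gas phase. The fourth brings a reaction energy that comes to 0.6 kcal/mol between the reactant and the product, each at its lowest located minimum, in electronic energy at M06-2X/def2-TZVP//B3LYP-D3(BJ)/def2-SVP in the gas phase. The fifth brings a reaction energy that comes to 0.5 kcal/mol between the reactant and the product, each at its lowest located minimum, in electronic energy at ωB97X-D/def2-SVP//B3LYP-D3(BJ)/def2-SVP in the gas phase.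

What remains is the shift of each barrier against the geometry's own level. For the change of basis set, in electronic energy in the gas phase, the change from B3LYP-D3(BJ)/def2-SVP to B3LYP-D3(BJ)/6-31G(d)//B3LYP-D3(BJ)/def2-SVP moves the barrier, counted from the reactant at its lowest located minimum, by 0.5 kcal/mol: the two values count as about the same. For the third level, in electronic energy in the gas phase, the change from B3LYP-D3(BJ)/def2-SVP to M06-2X/6-311+G(d,p)//B3LYP-D3(BJ)/def2-SVP raises the barrier, counted from the reactant at its lowest located minimum, by 4.8 kcal/mol. For the fourth level, in electronic energy in the gas phase, the change from B3LYP-D3(BJ)/def2-SVP to M06-2X/def2-TZVP//B3LYP-D3(BJ)/def2-SVP raises the barrier, counted from the reactant at its lowest located minimum, by 6.0 kcal/mol. For the fifth level, in electronic energy in the gas phase, the change from B3LYP-D3(BJ)/def2-SVP to ωB97X-D/def2-SVP//B3LYP-D3(BJ)/def2-SVP raises the barrier, counted from the reactant at its lowest located minimum, by 5.5 kcal/mol.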